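Start with the bonds, in this step between a ruthenium hydride and a ketone that carries a furan ring and a bromopyridylmethyl group: `Brc1cncc(C[C:3](c2ccco2)=[O:2])c1.[RuH2:6]<-1<-2(<-[C-]#[O+])<-[NH:4](CC[P]2(c2ccccc2)c2ccccc2)CC[P]1(c1ccccc1)c1ccccc1>>Brc1cncc(C[C@@H:3](c2ccco2)[O-:2])c1.[RuH+:6]<-1<-2(<-[C-]#[O+])<-[NH:4](CC[P]2(c2ccccc2)c2ccccc2)CC[P]1(c1ccccc1)c1ccccc1`. By the drawing, C3-H6 forms, and Ru6-H6 breaks. The step is the shift of a hydride from a pincer complex of ruthenium to a carbonyl group, as far as the ion pair. The ketone carbon C3 holds O2 as a carbonyl, and in the drawn end it holds O2 as an alkoxide, with a positive charge on Ru6. The neural network potential OrbMol v2 provided both geometries and energies. The ligands on Ru6 at the start include carbon monoxide and an amine pincer with two diphenylphosphino arms. Ru6 also keeps another hydride throughout the drawing, and N4 carries H4 on both sides of the step.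

The drawing leaves some things open. How do the partners sit at the start? How far has H6 travelled between Ru6 and C3 at the transition state? Does H4 on N4 take part along the way? Where does H6 end up, and what holds O2 in the end?

Now the three points, from the reactant form through the transition state to the product form. At the start the two molecules form one complex. No bond lengths are given for the start and the end, as too few were checked. C3-H6 is 1.60 Å in the transition state, and at the transition state Ru6-H6 comes to 1.77 Å. The angle Ru6-H6-C3 is 141° in the transition state. O2-C3 is 1.25 Å at the saddle. O2···H4 measures 1.96 Å in the transition structure, and N4-H4 reads 1.03 Å at the transition state. At the saddle point the angle N4-H4-O2 comes to 145°. Ru6-N4 is 2.18 Å in the transition structure. The step ends at an ion pair, in which O2 is held by H4 on N4. It is not drawn, but at the end H6 is still held by Ru6 as well.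

On to the energies. OrbMol v2 imitates ωB97M-V/def2-TZVPD; a small network taught at that level on similar steps corrected its electronic energies. Zero-point energy is left out of the electronic energies, while a hydrogen moves in this step. Gas-phase electronic energy is meant, measured from the starting minimum. The path climbs to a saddle point 7.6 kcal/mol above the start. The barrier is counted from a single conformer and arrangement of the partners, and a lower one may exist. Counted from the start, the final form is 3.6 kcal/mol higher. The product form then faces an activation barrier of 4.0 kcal/mol for the way back.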